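`C1COC([C:1]#[N+:6][S-:2])O1.C[C:3](CC(F)(F)F)=[O:4]`

Which bonds have to be made? C1-C3 and S2-O4, and you can read both off the drawing: `C1COC([C:1]#[N+:6][S-:2])O1.C[C:3](CC(F)(F)F)=[O:4]>>C[C@:3]1(CC(F)(F)F)[C:1](C2OCCO2)=[N:6][S:2][O:4]1`. As drawn, from left to right, this step is a 1,3-dipolar cycloaddition of a nitrile sulfide to a carbonyl group. This way round is one of two ways in which these two partners could add; calculation alone does not settle which way such partners take in an experiment.

What are the two reactants? One reactant is a chain of three atoms, C1, N6 and S2, with a triple bond C1-N6, a formal positive charge on N6 and a formal negative charge on S2. What does C1 carry? One substituent: a carbon of a five-membered ring made of two oxygens and three carbons, and both oxygens are bonded to that carbon. The other reactant is a ketone: C3 is double-bonded to O4 and also carries a methyl group and a methylene group, and that methylene group bears the trifluoromethyl group.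

What becomes of the multiple bonds you have just seen? C1-N6 drops to a double bond, and C3-O4 drops to a single bond. The product holds a new five-membered ring. Its members are C3, C1, N6, S2 and O4, and the drawing shows no formal charge on any of them. C3 is a stereocentre there, drawn as one mirror form, with O4, C1, the methyl group and the methylene group as its four neighbours.

Every barrier here is an electronic energy at B3LYP-D3(BJ)/def2-SVP; a barrier is counted from the separated molecules; nothing was optimised in a solvent model: the gas-phase geometries are kept, and the energy in such a model is computed on them as they are. The barrier of this step is 11.1 kcal/mol in the gas phase, 13.3 kcal/mol in a conductor-like polarizable continuum model of toluene; the shift with the change of medium is +2.2 kcal/mol. Taking the 52 counted steps of the class together, the same change of medium shifts the barrier by +1.9 kcal/mol in the median, and by +1.2 kcal/mol to +2.7 kcal/mol in eight of ten; this step is not one of the counted; it lies within that span. Where a further step of this class comes in, the estimate of the barrier in the conductor-like model of toluene is the value in the gas phase plus 1.9 kcal/mol; that estimate has a margin of 0.8 kcal/mol, the farthest that the span runs from its median; the margin takes up the spread of the shift: how near a continuum model comes to a real solvent is another matter. Carried out on this step, the rule gives 11.1 kcal/mol plus 1.9 kcal/mol, that is 13.0 kcal/mol; the barrier computed in the conductor-like model of toluene is 13.3 kcal/mol; the two lie 0.3 kcal/mol apart, inside the margin; the barrier in the gas phase, left as it is, lies 2.2 kcal/mol from the value computed in the conductor-like model of toluene.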